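In `N#CC[C@H:9]1[CH2:8][C:2](c2ccccc2)=[N:1]1>>N#CC/[CH:9]=[N:1]/[C:2](c1ccccc1)=[CH2:8]`, a phenyl group sits on C2 and a cyanomethyl group on C9, and these are the two substituents other than hydrogen at the reacting atoms. The step drawn here, read from left to right, is a four-electron ring opening of a 1-azetine. The reactant is a ring of four atoms, running from N1 to C2, on to C8 and C9, and back to N1. The one double bond of the ring joins C2 and N1, and C2 carries the phenyl group as its third substituent. C8 is a ring methylene group with two hydrogens, and its neighbours in the ring are C2 and C9. C9 is the saturated ring carbon next to nitrogen: it bears one hydrogen and the cyanomethyl group, and it is the one stereocentre of the reactant as drawn. N1 bears no substituent beyond its two ring partners. In the cyanomethyl group, a methylene carbon stands between C9 and the cyano group, and neither of these two parts of the group has a bond that changes. Four bonds change in this step, all of them among the four ring atoms. C8-C9 breaks, which opens the ring. C8-C2 rises to a double bond, N1-C9 rises to a double bond, and C2-N1 drops to a single bond. The product is an open chain with two new double bonds: C8 is now a terminal methylene group on C2, which retains the phenyl group, and C9 retains its hydrogen and the cyanomethyl group, which stands across the new double bond from C2 in a trans arrangement as drawn. Electronic energies in the gas phase, barriers from the reactant at its lowest located minimum; both levels on geometries from B3LYP-D3(BJ)/def2-SVP. From B3LYP/def2-SVP to B3LYP-D3(BJ)/def2-SVP this step's barrier goes from 34.2 kcal/mol to 34.2 kcal/mol: by 0.0 kcal/mol. Eight of ten of the 328 steps of its class computed alike show a move between -1.3 kcal/mol and +0.3 kcal/mol, with a median of -0.3 kcal/mol: this step lies inside that span. Between B3LYP/def2-SVP and B3LYP-D3(BJ)/def2-SVP the class's median move is small, -0.3 kcal/mol: on a next step of this class computed alike it is the allowance that counts: 1.0 kcal/mol around the barrier at B3LYP/def2-SVP with the median added, as in eight of ten or more of these steps. Tried on this step: 33.9 kcal/mol expected, 34.2 kcal/mol found at B3LYP-D3(BJ)/def2-SVP: off by 0.3 kcal/mol, inside the allowance.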